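Let us start with what the forecaster could see, and what not. It could see the drawn structures of both molecules and of the product, the bonds that change, the shape asked for at the saddle point, and the level and medium of the question. It saw no energy, no length and no bond order. So we put the same things on the board: `C/[CH:8]=[CH:3]/[CH:9]=[CH2:5].O=C[C:6](Br)=[CH2:1]>>C[C@H:8]1[CH:3]=[CH:9][CH2:5][CH2:1][C@:6]1(Br)C=O`. To fix the names, partner A is `[CH2:5]=[CH:9]/[CH:3]=[CH:8]/C`, which bears C3, C5, C8 and C9, and partner B is `[CH2:1]=[C:6](Br)C=O`, which bears C1 and C6.

Now we read the drawing. C5 is the methylene end of partner A, and C8 at the other end carries the methyl group. In partner B, C1 is the methylene end, and C6 carries both the bromine atom and the aldehyde group. Two bonds form, C5-C1 and C8-C6, and the product is a six-membered ring. C9-C3 rises to a double bond. C5-C9, C3-C8 and C1-C6 each drop to a single bond. At the saddle point the reacting atoms form a ring of six atoms, in the exo shape, with the aldehyde's carbonyl group s-cis to the C1-C6 double bond.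

From this much the forecaster reasoned as follows. It thought that the aldehyde group would pull density out of the double bond of the one molecule, and that the methyl group would enrich the other a little. The forecaster judged the pair to be well matched, so it expected a barrier in the ordinary range for additions of this kind. It reasoned that the two new bonds would not be equivalent. The forecaster pictured C1 as the most electrophilic site and C5 as the most accessible nucleophilic one, so it expected C5-C1 to be the electronically better contact and the tighter of the two at the saddle point. The contact C8-C6 was thought to be the weaker one, since both of its carbons carry substituents, and it was expected to stay clearly longer. The forecaster argued that the substitution at C8-C6 should push the barrier somewhat up. With one bond partly made and the other at its start, the saddle point should in the forecaster's view come early on the path.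

Now we turn to the optimised saddle point, and we begin with the contact between the two methylene ends. The geometry has C5-C1 at 1.99 Å at the transition state. On this length, the forecast of 2.10 Å for C5-C1 is 0.11 Å longer than the calculated value and counts as a hit. Then comes the contact between the two substituted carbons, where we find C8-C6 at 2.78 Å. The forecast of 2.45 Å for C8-C6 is 0.33 Å shorter than the calculated value. For scale, the ring once closed has C5-C1 at 1.53 Å at the product end of the path and C8-C6 at 1.54 Å.

How far have the bonds come in electronic terms? A convention is needed here: charges are IAO charges and bond orders are Wiberg bond orders in the IAO basis, at B3LYP-D3(BJ)/def2-SVP. In these terms C5-C1 stands at 49% of its change in bond order at the transition state, and C8-C6 stands at 16% of its change in bond order. Averaged, the two forming bonds have made 32% of their change in bond order on average. Between the two molecules, partner A has given up 0.20 e of charge at the transition state. Where on the path does the saddle point then stand? The blind forecast that the transition state would be early holds: the saddle point is early.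

What is left on the board is the height of the climb. Before we write an energy, the convention: unless something else is named, an energy here is an electronic energy at ωB97X-D/def2-TZVP on geometries from B3LYP-D3(BJ)/def2-SVP in the gas phase, and a barrier is counted from the separated molecules. We look at the other functionals on the same geometry as well. One of them yields a barrier of 14.5 kcal/mol in electronic energy above the separated molecules at M06-2X/def2-TZVP//B3LYP-D3(BJ)/def2-SVP in the gas phase. Another yields a barrier of 15.6 kcal/mol in electronic energy above the separated molecules at ωB97M-V/def2-TZVP//B3LYP-D3(BJ)/def2-SVP in the gas phase. At the level that was asked about, the calculation gives a barrier of 15.1 kcal/mol in electronic energy above the separated molecules at ωB97X-D/def2-TZVP//B3LYP-D3(BJ)/def2-SVP in the gas phase. Against that number, the blind forecast of 18.0 kcal/mol for the barrier in electronic energy above the separated molecules at ωB97X-D/def2-TZVP//B3LYP-D3(BJ)/def2-SVP in the gas phase lies 2.9 kcal/mol over the calculated value.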